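The bonds to be made and broken in `NCC(N)(O)[CH:3]=[C:9]=O.[CH4:6]>>NCC(N)(O)[CH2:3][C:9](=O)[CH3:6]` are C3-H6 and C6-C9 on the making side and C6-H6 on the breaking side: what does this step do to its two molecules, and what barrier does it have in each of two kinds of calculation on one set of geometries?

A carbon-carbon bond forms, a carbon-hydrogen bond forms, a carbon-hydrogen bond breaks and a carbon-carbon double bond becomes a single bond: this step and the other members of its class, steps that start from two molecules, taken from a public data set and computed anew, share this pattern of bonds. The class takes in which changing bonds share an atom and leaves out all else in a structure; in size the members go up to 10 non-hydrogen atoms.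

One molecule, `NCC(N)(O)[CH:3]=[C:9]=O`, is a ketene. C3 and C9 share a double bond, and C9 has one other partner, a doubly bonded oxygen. C3 bears one hydrogen and is bonded to a saturated carbon that carries an amino group, a hydroxy group and an aminomethyl group. The other molecule, `[CH4:6]`, is methane, with C6 bearing H6 and three other hydrogens. Neither molecule has a ring. The C-H unit of methane adds across the ketene double bond: H6 leaves C6 and binds to C3, and in the same step C6 binds to C9, while C3-C9 drops to a single bond. At the saddle point C3, C9, C6 and H6 make up a ring of four atoms. The product, `[CH3:6][C:9](=O)[CH2:3]C(N)(O)CN`, is a ketone: C9 now bears the methyl group of C6 beside its carbonyl oxygen, and C3 is a methylene carbon holding the former H6.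

Both barriers are electronic energies in the gas phase, counted from the separated molecules, on geometries from B3LYP-D3(BJ)/def2-SVP. This step's barrier is 71.4 kcal/mol at M06-2X/def2-TZVP and 72.2 kcal/mol at ωB97M-V/def2-TZVP: it moves by +0.8 kcal/mol. For that change the class's median is -0.3 kcal/mol over 86 steps computed alike; eight of ten lie between -1.8 kcal/mol and +0.8 kcal/mol; this step lies at the upper edge of that span. The class's median move is small, -0.3 kcal/mol, so it is the allowance that counts; what carries over to a next step computed alike is the barrier at M06-2X/def2-TZVP plus the class's median, with an allowance of 1.5 kcal/mol, as an estimate of the barrier at ωB97M-V/def2-TZVP: in the class itself that held for eight of ten or more of the steps. For this step the sum of 71.4 kcal/mol and the median is 71.1 kcal/mol; the barrier at ωB97M-V/def2-TZVP is 72.2 kcal/mol, 1.1 kcal/mol away, within the allowance; without the median the distance is 0.8 kcal/mol; for this one step adding the median widens the miss. This step is one of the 86 steps counted.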